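`C[N:2]([C:8](C(F)F)=[O:5])[Si:6](C)(C)C>>C/[N:2]=[C:8](\C(F)F)[O:5][Si:6](C)(C)C`

`C[N:2]([C:8](C1OCCO1)=[O:5])[Si:6](C)(C)C>>C/[N:2]=[C:8](\C1OCCO1)[O:5][Si:6](C)(C)C`

The two reactions drawn here belong to one class: read from left to right, each is a 1,3-shift of a silyl group from nitrogen to oxygen.

The difluoromethyl member and the 1,3-dioxolan-2-yl member share one reacting core: an amide whose nitrogen, N2, carries a methyl group and a trimethylsilyl group, and whose carbonyl carbon, C8, is double-bonded to O5. In both, the Si6-O5 bond forms and the Si6-N2 bond breaks. Within the amide unit, the N2-C8 bond rises to a double bond and the C8-O5 bond drops to a single bond. The one group that differs sits on C8, the carbon bonded to both N2 and O5. That places it one atom away from the two atoms where the bonds to silicon form and break. In the difluoromethyl member, the group is a carbon bearing two fluorines and one hydrogen. In the 1,3-dioxolan-2-yl member, the group is a saturated five-membered ring of three carbons and two oxygens, attached through the carbon that stands between the two oxygens. Each product is a silyl imidate: N2 keeps its methyl group, O5 carries the trimethylsilyl group, and the varied group stays on C8.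

For either member a barrier is the height above the reactant at its lowest located minimum; the numbers compared are electronic energies in the gas phase; at 1.0 kcal/mol or less a gap counts as too close to call; the energies at both levels rest on the geometries optimised at B3LYP-D3(BJ)/def2-SVP.

The difluoromethyl member comes to a barrier of 20.5 kcal/mol at B3LYP-D3(BJ)/def2-SVP, the 1,3-dioxolan-2-yl member to one of 18.8 kcal/mol; the gap is 1.7 kcal/mol, and the lower barrier is the 1,3-dioxolan-2-yl member's.

At B3LYP-D3(BJ)/def2-TZVP one finds a barrier of 20.1 kcal/mol for the difluoromethyl member and of 18.2 kcal/mol for the 1,3-dioxolan-2-yl member, a gap of 1.9 kcal/mol with the 1,3-dioxolan-2-yl member as the lower.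

Between B3LYP-D3(BJ)/def2-SVP and B3LYP-D3(BJ)/def2-TZVP the two barriers move by -0.4 kcal/mol (the difluoromethyl member) and -0.6 kcal/mol (the 1,3-dioxolan-2-yl member); the 1,3-dioxolan-2-yl member's barrier less the difluoromethyl member's makes a gap of -1.7 kcal/mol before the change and of -1.9 kcal/mol after, a move of 0.2 kcal/mol.

Among 244 counted pairs that 171 reactions of the class form, barriers move by 0.5 kcal/mol in the median, gaps by 0.2 kcal/mol, each taken without its sign; in eight of ten pairs the gap moves by 0.4 kcal/mol at most; where the gap is called at B3LYP-D3(BJ)/def2-SVP, in 162 pairs, the order holds at B3LYP-D3(BJ)/def2-TZVP in 150, turns in none and is too close to call in 12; this pair is one of those counted.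

For a further pair of this class, the gap at B3LYP-D3(BJ)/def2-TZVP is estimated as the gap at B3LYP-D3(BJ)/def2-SVP, plus or minus 0.4 kcal/mol in eight cases of ten; a single barrier is another matter: its median move, 0.5 kcal/mol, is at least twice the gap's, 0.2 kcal/mol; how true either level is lies outside these numbers.

For this pair the gap's move is 0.2 kcal/mol: within the 0.4 kcal/mol that covers eight cases of ten; the pair's order holds: the 1,3-dioxolan-2-yl member has the lower barrier at B3LYP-D3(BJ)/def2-SVP and at B3LYP-D3(BJ)/def2-TZVP.

How often such an estimate holds was counted on some computed cases of the class; for further cases it may hold less often.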